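Before any number, what could be seen and what could not? The forecaster had the structures, the bonds that change, the level, the medium and the question asked. It had no number from the calculation. The drawing is the starting point for anyone: `COC(=O)C[N+:5](=[CH2:1])[O-:7].O=C[CH:4]=[CH2:2]>>COC(=O)C[N:5]1[CH2:1][C@H:4](C=O)[CH2:2][O:7]1`. The step drawn here, read from left to right, is a 1,3-dipolar cycloaddition of a nitrone to an alkene. Now the two molecules need names, and partner A is `[CH2:1]=[N+:5]([O-:7])CC(=O)OC`, which bears C1, N5 and O7, and partner B is `[CH2:2]=[CH:4]C=O`, which bears C2 and C4.

What can be read off the drawing alone? C1 is a methylene end, joined by a double bond to N5. N5 carries a formal positive charge, O7 with its formal negative charge, and a side chain that ends in the ester group. In partner B, C4 bears the formyl group and C2 is the methylene end of the alkene. Two bonds form, C1-C4 and O7-C2, and a ring of five atoms closes, holding N5, C1, C4, C2 and O7.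

From here the forecaster had only reasoning to go on. The forecaster reasoned, mistakenly, that the formyl group would make C4 the electron-poor site, when that site is really the far carbon, C2. It also mistook C1 for the nucleophilic end, which in a nitrone is the oxygen, so it expected C1 to bond to C4, and it expected C1-C4 to be more advanced than O7-C2 at the transition state. O7-C2 should stay noticeably longer than C1-C4 at that point. The forecaster argued that the ester group should slightly reduce the nucleophilicity of partner A and add a little to the barrier. Counted from the complex of the two partners, the barrier should be typical of such additions. The forecaster concluded that the transition state should be early, since both forming bonds would still be long and the step should release plenty of energy.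

A sceptic begins with the path itself. Does anything stop between the two ends? The path has a single stage, and the saddle point has a single imaginary frequency of 371i cm-1.

So there is one structure to examine, and the gap between C1 and C4 is the obvious place to start. The optimised structure has a C1-C4 distance of 2.27 Å at the transition state. The forecast of 2.20 Å for C1-C4 is 0.07 Å shorter than the calculated value and counts as a hit. The same question goes to the other new bond. Here the calculation has an O7-C2 distance of 1.99 Å. The forecast of 2.36 Å for O7-C2 is 0.37 Å longer than the calculated value. The forecast that O7-C2 would stay longer than C1-C4 does not hold. A distance means little without its end point, and the product end of the path has a C1-C4 distance of 1.56 Å at the product end of the path and an O7-C2 distance of 1.44 Å.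

How far have these bonds really come? By bond order is meant the Wiberg bond order in the IAO basis, by charge the IAO charge, at B3LYP-D3(BJ)/def2-SVP. The saddle point carries a bond order of 0.32 for C1-C4 at the transition state and a bond order of 0.42 for O7-C2. Three bonds already present in the partners need checking as well. For these the calculation has a bond order of 1.41 for C1-N5, a bond order of 1.44 for C4-C2 and a bond order of 1.18 for N5-O7. Progress along the path can then be stated directly: C1-C4 stands at 34% of its change in bond order, and O7-C2 stands at 43% of its change in bond order. The forecast that C1-C4 would be more advanced than O7-C2 does not hold. On average the two forming bonds stand at 38% of their change in bond order, and the structure shows a synchronicity of 0.88 at the transition state. The blind forecast that the transition state would be early holds: this is an early transition state.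

Energies remain to be checked. The setting, unless another is named: electronic energy with zero-point energy, ωB97M-V/def2-TZVP//B3LYP-D3(BJ)/def2-SVP, the gas phase, with a barrier measured from the complex of the two partners. This step's numbers are for its exo transition state. What is the balance between the two ends? The calculation arrives at a reaction energy of -24.7 kcal/mol between the minima at the two ends of the path, in electronic energy with zero-point energy at ωB97M-V/def2-TZVP//B3LYP-D3(BJ)/def2-SVP in the gas phase.

What does it cost each partner to reach the saddle point, and what comes back? The electronic distortion energy of partner A at B3LYP-D3(BJ)/def2-SVP in the gas phase, 13.9 kcal/mol, is larger than that of partner B, 7.9 kcal/mol. The return on that outlay is an electronic interaction energy of -19.3 kcal/mol between the two distorted partners at the transition state at B3LYP-D3(BJ)/def2-SVP in the gas phase. Which pair of frontier orbitals stands closer in energy? The gap from the HOMO of partner A to the LUMO of partner B at B3LYP-D3(BJ)/def2-SVP, 4.1 eV, is smaller than the gap from the HOMO of partner B to the LUMO of partner A at B3LYP-D3(BJ)/def2-SVP, 6.4 eV.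

Does a continuum medium alter the climb? At B3LYP-D3(BJ)/def2-SVP, in electronic energy, the SMD (solvation model based on density) continuum model of toluene in place of the gas phase raises the barrier, counted from the separated molecules, by 1.3 kcal/mol. For the other solvent, at B3LYP-D3(BJ)/def2-SVP, in electronic energy, the SMD (solvation model based on density) continuum model of acetonitrile in place of the gas phase raises the barrier, counted from the separated molecules, by 2.2 kcal/mol.

One question is still open: how high is the climb from the complex, and how much does that height depend on the method? The barrier in electronic energy with zero-point energy above the complex of the two partners in the gas phase, always with the saddle point and the minima on both sides as optimised at B3LYP-D3(BJ)/def2-SVP, comes to 12.7 kcal/mol at B3LYP-D3(BJ)/def2-SVP, 11.4 kcal/mol at B3LYP/6-31G(d), 12.0 kcal/mol at B3LYP-D3(BJ)/6-31G(d), 14.2 kcal/mol at ωB97X-D/6-311+G(d,p) and 13.3 kcal/mol at ωB97M-V/def2-TZVP. The blind forecast of 13.0 kcal/mol for the barrier in electronic energy with zero-point energy above the complex of the two partners at ωB97M-V/def2-TZVP//B3LYP-D3(BJ)/def2-SVP in the gas phase lies 0.3 kcal/mol under the calculated value and counts as a hit.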